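Let's put the step on the board: `c1(cccc2OCc3c(O)c([c:6]c(c3C(c21)=O)OC[CH:4]=[CH2:2])C)O>>O1Cc2c(O)c(C)[c:6]3[C@@H:4](COc3c2C(=O)c2c1cccc2O)[CH2:2]`. We begin with what sits around the reacting atoms. C6 is a ring carbon of the arene and carries the radical. One ring neighbour of C6 bears the methyl group, and the other bears the ether oxygen. That oxygen carries a methylene group, and the methylene carries C4, the inner carbon of the alkene. C2 is the terminal methylene of that alkene.

Read left to right, the step is a five-membered ring closure by an aryl radical onto an allyl group.

Now we read off the changes in the drawing. C4-C6 forms, and C2-C4 becomes a single bond. In the product, the radical sits on C2, and C4 bears a hydrogen, C2, the methylene next to oxygen, and C6.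

What do the lengths look like? In the reactant, we have a C2-C4 separation of 1.32 Å at the reactant end of the path. How far apart are C4 and C6 at the saddle, and does C2-C4 there sit nearer its length in the reactant or in the product? The transition state shows C4-C6 at 2.33 Å in the transition state, with C2-C4 measuring 1.34 Å in the transition structure. For comparison, the product has C4-C6 measuring 1.52 Å at the path's product end, with C2-C4 at 1.48 Å in the path's last minimum.

Now for the energies: the scale is gas-phase electronic energy, from the starting minimum. OrbMol v2 (a neural network potential) supplied the energies and structures.

How high is the climb to this transition state? The calculation shows a barrier that comes to 1.7 kcal/mol. And where does the step finish? For the radical on C2, we have a -34.6 kcal/mol reaction energy between the minima at either end. A single initial conformer stands behind the barrier. The potential imitates ωB97M-V/def2-TZVPD.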